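What happens in this step, and how far can I carry its barrier over to a next step of the same class?

Start with the groups at the reacting atoms, which you can read straight off the step as drawn: `[H]/[N:6]=[CH:7]\C.C#[C:5][CH:1](C)[OH:4]>>C[CH:1]=[O:4].C#[C:5][CH:7](C)[NH2:6]`. By its class are meant the steps of two public data sets, computed anew, that share its pattern of bonds formed, broken and changed in order between the same elements. Now take the left-hand side atom by atom. The imine `[H]/[N:6]=[CH:7]\C` has a double bond between C7 and N6. C7 carries a methyl group and one hydrogen, and N6 carries one hydrogen. The alcohol `C#[C:5][CH:1](C)[OH:4]` has four groups on C1: a methyl group, one hydrogen, the oxygen O4 and an ethynyl group. That ethynyl group is attached through C5, the inner carbon of the triple bond, and its outer carbon ends in a hydrogen. O4 carries the hydroxyl hydrogen H4.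

Now the bonds. Two bonds break, C1-C5 and O4-H4. Two bonds form, C5-C7 and H4-N6. C1-O4 rises to a double bond, and C7-N6 drops to a single bond. The ethynyl group passes from C1 to C7, while H4 passes from O4 to N6, and the triple bond stays as drawn on both sides. At the saddle point the reacting atoms form a ring of six atoms: C1, C5, C7, N6, H4 and O4. On the right stand the aldehyde `C[CH:1]=[O:4]`, whose C1 now bears a hydrogen, a methyl group and the double bond to O4, and the amine `C#[C:5][CH:7](C)[NH2:6]`, whose C7 now bears the ethynyl group and whose N6 now bears the former H4 beside its own hydrogen.

Barriers from the separated molecules, in electronic energy, in the gas phase, on geometries optimised at B3LYP-D3(BJ)/def2-SVP. This step's barrier reads 36.5 kcal/mol at B3LYP/def2-SVP and 30.4 kcal/mol at B3LYP-D3(BJ)/def2-SVP, a move by -6.1 kcal/mol. That move has a median of -6.7 kcal/mol in its class (130 steps computed alike) and runs from -8.1 kcal/mol to -5.5 kcal/mol in eight of ten: this step lies inside that span. What to allow for on a next step of this class computed alike: 1.4 kcal/mol around the barrier at B3LYP/def2-SVP with the class's median added, as in eight of ten or more of these steps. On this step itself 36.5 kcal/mol with the median added gives 29.8 kcal/mol, 0.6 kcal/mol from the 30.4 kcal/mol at B3LYP-D3(BJ)/def2-SVP: within that allowance; with nothing added the two barriers lie 6.1 kcal/mol apart; this step is one of the 130 steps counted.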